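The groups on and next to the reacting atoms stand in the drawing: `COC(OC)/[N:7]=[CH:8]/[N:6](C)[C:1](C)=O>>COC(OC)[N:7](/[CH:8]=[N:6]/C)[C:1](C)=O`. The step drawn here, read from left to right, is a 1,3-shift of an acyl group between the two nitrogens of an amidine. In the reactant, N6 bears a methyl group and an acetyl group, and the carbonyl carbon of that acetyl group, C1, carries a methyl group and a doubly bonded oxygen beside its link to N6. N6 is joined by a single bond to C8, a carbon with one hydrogen, and C8 is joined by a double bond to N7. The other substituent on N7 is a dimethoxymethyl group, whose central carbon bears two methoxy groups and one hydrogen. At C1, the bond C1-N6 breaks and the new bond C1-N7 forms. Between the nitrogens, N6-C8 rises to a double bond and C8-N7 drops to a single bond. The product has N7 carrying the acetyl group beside the dimethoxymethyl group, and N6 carrying the methyl group as its sole substituent other than C8. Both barriers count from the reactant at its lowest located minimum, at B3LYP-D3(BJ)/def2-SVP in the gas phase, with geometries and harmonic frequencies of that level; in this class one molecule passes through the saddle point. The zero-point energy is the vibrational energy left at absolute zero; the saddle point's share less the starting point's is added to the electronic barrier. In electronic energy the barrier is 39.0 kcal/mol, with zero-point energy 37.2 kcal/mol: this step's correction comes to -1.8 kcal/mol. 78 steps counted for the class: a median correction of -1.8 kcal/mol, four in five between -2.1 kcal/mol and -1.4 kcal/mol; this step's correction lies inside that range. The rule to carry over: electronic barrier less 1.8 kcal/mol gives the barrier with zero-point energy, within 0.4 kcal/mol for at least four in five counted steps. Applied here the rule yields 37.2 kcal/mol, the calculation 37.2 kcal/mol; that leaves 0.0 kcal/mol, which is inside the margin.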